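In the step `O=[C:9]1[C@H:8]2[C@@H](c3ccc(C(F)(F)F)cc3)C[C@H:3]([CH:4]=[CH:1]2)[O:6]1>>O=[C:9]=[O:6].FC(F)(F)c1ccc([C@H]2C[CH:3]=[CH:4][CH:1]=[CH:8]2)cc1`, how far along its path does the saddle point lie, and does this step go with its class?

The drawn step makes no new link between atoms that stand apart in the reactant, and two bonds break: C8-C9 and C3-O6. The drawing also shows changes of bond type among atoms that stay joined. The reactant, with its labels, is `O=[C:9]1[C@H:8]2[C@@H](c3ccc(C(F)(F)F)cc3)C[C@H:3]([CH:4]=[CH:1]2)[O:6]1`; the products are carbon dioxide, `O=C=O`, and the diene `FC(F)(F)c1ccc([C@@H]2C=CC=CC2)cc1`.

As drawn, from left to right, this step is a retro-Diels-Alder loss of carbon dioxide from the bicyclic adduct of a 2-pyrone and an alkene.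

Reading the reactant atom by atom gives its frame. C8 and C3 are the two bridgeheads of the bicyclic adduct, and three bridges of two atoms each run between them. One bridge is C9 and O6. C9 is a carbonyl carbon, bonded to C8 and to O6, and it carries an unlabelled oxygen through a double bond. O6 is bonded to C9 and to C3. Another bridge is the carbon-carbon double bond between C1 and C4, with C1 attached to C8 and C4 attached to C3, and each of these two alkene carbons bears one hydrogen. The remaining bridge is a pair of unlabelled carbons. The one attached to C8 bears one hydrogen and an aryl group, and the one attached to C3 is a methylene carbon. The aryl group is a benzene ring with a trifluoromethyl group opposite its point of attachment. It therefore stands next to the reacting atom C8, and on no reacting atom itself. C8 and C3 each bear one hydrogen.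

Now the account of the bonds. With C8-C9 and C3-O6 broken, C9 departs with O6 and the unlabelled oxygen as carbon dioxide, and O6-C9 rises to a double bond. In the remaining ring, C8-C1 rises to a double bond, C4-C3 rises to a double bond, and C1-C4 drops to a single bond. The ring of six carbons stays closed, and the product is a cyclohexadiene whose two double bonds are joined through C1-C4. The aryl-bearing carbon and the methylene carbon keep their bonds, and they link C8 and C3 in the product as they do in the reactant.

Energies are electronic, at B3LYP-D3(BJ)/def2-SVP in the gas phase, counted from the minimum at the reactant end of the path; how far a bond has come means the share made of its change in Wiberg bond order between the path's two ends. This step's barrier is 31.8 kcal/mol and its reaction energy -8.8 kcal/mol. At the saddle point C8-C9 measures 1.77 Å (bond order 0.61) and C3-O6 measures 2.22 Å (bond order 0.26). There the two breaking bonds have come 54% of their way on the mean; in its class, 246 steps computed alike, the median is 54% and eight of ten lie between 53% and 55%: this step lies at that median. Up to a reaction energy of -9.5 kcal/mol, their median, these steps make up the more downhill half, with saddle points at a median of 54%; the other half at 54%: within a point of each other: in this class the two halves do not part; this step is of the less downhill half. Beside two other classes computed alike, from the most downhill on, each with its median reaction energy and the median of how far the bonds have come at its saddle points: 259 steps of the kind a loss of carbon dioxide from a dioxazolone to an isocyanate (the Lossen type): -46.1 kcal/mol, 45%; this step's own class, 246 steps: -9.5 kcal/mol, 54%; 184 steps of the kind a [1,5]-sigmatropic shift of an acyl group around a cyclopentadiene ring: -2.7 kcal/mol, 49%. In 0 of every 100 steps of this step's class the bond that stands in C8-C9's place is further along at the saddle point than the one in C3-O6's, in 100 the other way round; in 0 the two are level or no call can be made; in this step C3-O6 is the further along. Within one point of the median of this step's class: there lie eight of ten or more of its steps, and so much a next step of the class has to allow for.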